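Bonds to make and break in `CS[C:3](=[S:4])[O:1][c:8]1ccccc1COC(C)=O>>CS[C:3]([S:4][c:8]1ccccc1COC(C)=O)=[O:1]`: C8-S4 forms and C8-O1 breaks. As drawn, from left to right, this step is a 1,3 shift of an aryl group from oxygen to sulfur in O-aryl thiono compounds.

Reading the two sides against each other, for later. C8 is the ring carbon that carries O1 on the left and S4 on the right. C3 stays bonded to O1, to S4 and to the methylthio sulfur throughout, and only the double bond changes place. O1-C3 rises to a double bond and C3-S4 drops to a single bond. The ring carbon next to C8 carries the acetoxymethyl group, and nothing in that side chain changes as drawn.

So what needs answering? How high is the saddle point between these two structures? How far does that height differ from level to level? And what does the step itself come to in energy?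

The saddle point and the minima on both sides were optimised at B3LYP-D3(BJ)/def2-SVP in gas phase, and each other level here is a single point on those geometries. A note for later: what follows is electronic energy at B3LYP-D3(BJ)/def2-SVP in the gas phase, with each barrier counted from the reactant at its lowest located minimum, wherever nothing else is named.

Shifts go down first, barriers after. Taking the saddle point to the first single-point level: going from B3LYP-D3(BJ)/def2-SVP to B3LYP/6-31G(d)//B3LYP-D3(BJ)/def2-SVP, in electronic energy in the gas phase, moves the barrier, counted from the reactant at its lowest located minimum, by 0.3 kcal/mol: the two values count as about the same. Then the remaining level: going from B3LYP-D3(BJ)/def2-SVP to ωB97X-D/6-311+G(d,p)//B3LYP-D3(BJ)/def2-SVP, in electronic energy in the gas phase, raises the barrier, counted from the reactant at its lowest located minimum, by 2.2 kcal/mol.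

Now the heights themselves, in the same order and starting from the geometry's own level: on the geometries optimised at B3LYP-D3(BJ)/def2-SVP, the saddle point's and those of the minima on both sides, the barrier in electronic energy above the reactant at its lowest located minimum in the gas phase comes to 41.9 kcal/mol at B3LYP-D3(BJ)/def2-SVP, 41.6 kcal/mol at B3LYP/6-31G(d) and 44.1 kcal/mol at ωB97X-D/6-311+G(d,p).

Now the step from end to end, reactant to product. The calculation assigns it a -11.6 kcal/mol reaction energy in electronic energy between the reactant and the product, each at its lowest located minimum at B3LYP-D3(BJ)/def2-SVP in the gas phase. Next in the same order stands a -12.0 kcal/mol reaction energy in electronic energy between the reactant and the product, each at its lowest located minimum at B3LYP/6-31G(d)//B3LYP-D3(BJ)/def2-SVP in the gas phase. The final entry for these notes is a -13.9 kcal/mol reaction energy in electronic energy between the reactant and the product, each at its lowest located minimum at ωB97X-D/6-311+G(d,p)//B3LYP-D3(BJ)/def2-SVP in the gas phase.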